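Let us put the two structures side by side, `N[c:8]1[nH][cH:7][c:2](O)[cH:5]1` on the left and `N[C:8]12N[CH:7]1[C:2](O)=[CH:5]2` on the right, and read off what sits where. The reactant is a five-membered ring with one ring nitrogen that carries a hydrogen. C8 and C7 are the two carbons joined to that nitrogen. C8 bears the amino group, C7 bears a hydrogen. C2 carries the hydroxyl group and sits between C7 and C5, and C5 links back to C8.

Now the bonds. C8-C7 forms, and that is the one new bond. C8, C7 and the ring nitrogen then make a three-membered ring, while C8, C7, C2 and C5 make a four-membered ring, the two rings sharing the new bond. In the product drawing C2-C5 is the one double bond left among the ring atoms, with the hydroxyl group still on it.

What would one expect from these drawings alone? The forecaster reasoned that closing a bond across the ring would sacrifice the cyclic conjugation and would force two carbons into small rings. It reasoned that the product should therefore sit very high above the reactant, and that the saddle point should be high as well. The forecaster thought the amino group on C8 would add somewhat to the cost, and it thought the hydroxyl group on C2 would matter hardly at all. The forecaster argued that so steep a climb should give a late transition state. The forecaster pictured the new bond closing in one stage, and it expected no intermediate on the way.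

Before we walk the path we fix our conventions: the level is B3LYP-D3(BJ)/def2-SVP in the gas phase and the energies are given in electronic energy, unless something else is named; a barrier is counted from the minimum at the reactant end of the path. Also, bond orders are Wiberg bond orders in the IAO basis and charges are IAO charges.

We watch the distance between the two carbons next to nitrogen. The calculation gives a point where at 25% of the stretch of the path in which the bonds change the electronic energy at B3LYP-D3(BJ)/def2-SVP in the gas phase is 82.6 kcal/mol above the minimum at the reactant end of the path, with C8-C7 at 1.97 Å (bond order 0.33).

Where is the top? According to the calculation, the transition state lies at 48% of the stretch of the path in which the bonds change. On the position: the blind forecast that the transition state would be late does not hold: judged by how far the bond changes have come, the transition state is central.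

How high is it? The calculation gives a barrier of 84.4 kcal/mol in electronic energy above the minimum at the reactant end of the path at B3LYP-D3(BJ)/def2-SVP in the gas phase. Beside it, on the same geometries, stands a barrier of 80.9 kcal/mol in electronic energy above the minimum at the reactant end of the path at ωB97M-V/def2-TZVP//B3LYP-D3(BJ)/def2-SVP in the gas phase. On the height: the blind forecast of 75.0 kcal/mol for the barrier in electronic energy above the minimum at the reactant end of the path at B3LYP-D3(BJ)/def2-SVP in the gas phase came out 9.4 kcal/mol too low.

Past the saddle we look at the same pair of carbons once again. The calculation gives a point where at 76% of the stretch of the path in which the bonds change the electronic energy at B3LYP-D3(BJ)/def2-SVP in the gas phase is 81.2 kcal/mol above the minimum at the reactant end of the path, with C8-C7 at 1.65 Å (bond order 0.73).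

What remains is the shape of the whole path: the blind forecast that the path would run in one stage holds: the path has a single stage.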